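`F[C:7][F:2].COC(=O)O[C:9]#[C:6]C(F)(F)F`

Bonds to make: C7-C9 and C7-C6, with none to break, in `F[C:7][F:2].COC(=O)O[C:9]#[C:6]C(F)(F)F>>COC(=O)O[C:9]1=[C:6](C(F)(F)F)[C:7]1(F)[F:2]`. As drawn, from left to right, this step is an addition of a singlet carbene to an alkyne (a cyclopropene forms). The carbene is `F[C:7][F:2]`: C7 is a carbon with two bonds, both to fluorine, one of them to F2, and it carries no hydrogen. The alkyne is `COC(=O)O[C:9]#[C:6]C(F)(F)F`, and its triple bond, C9-C6, joins two carbons that carry different groups. C9 bears the single-bonded oxygen of a methyl carbonate group; that oxygen is joined to a carbonyl carbon, which also carries a methoxy group. C6 bears a trifluoromethyl group through a carbon-carbon single bond. Neither alkyne carbon has a hydrogen. C7 is the one atom that has to bond to both C9 and C6. The product `COC(=O)O[C:9]1=[C:6](C(F)(F)F)[C:7]1(F)[F:2]` has a new three-membered carbon ring made of C7, C9 and C6, with C9-C6 drawn as the ring's double bond. In that ring C7 bears both fluorines, C9 the carbonate oxygen and C6 the trifluoromethyl group. Barriers from the separated molecules, in electronic energy, in the gas phase, on geometries optimised at B3LYP-D3(BJ)/def2-SVP. This step's barrier is 2.7 kcal/mol at B3LYP-D3(BJ)/def2-SVP and 6.2 kcal/mol at B3LYP-D3(BJ)/def2-TZVP: it moves by +3.5 kcal/mol. For that change the class's median is +2.9 kcal/mol over 112 steps computed alike; eight of ten lie between +2.1 kcal/mol and +3.5 kcal/mol; this step lies at the upper edge of that span. For a next step computed alike expect the barrier at B3LYP-D3(BJ)/def2-TZVP within 0.8 kcal/mol of its barrier at B3LYP-D3(BJ)/def2-SVP plus the class's median: eight of ten or more of the counted steps lay inside. Before anything is added, this step's two barriers stand 3.5 kcal/mol apart; adding the median gives 5.6 kcal/mol and leaves 0.6 kcal/mol: within the allowance. This step is one of the 112 steps counted.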